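Notes to self on the proton shift in `C[NH:4][CH:2](C#N)C#N`, going to `C[NH2+][C-](C#N)C#N`. What the forecaster could see: the two structures, the list of bonds that change, the method and the medium. What it could not see: any number from the calculation. So everything in the next two paragraphs is reasoning from drawings alone.

The drawn facts are simple. C2 carries two cyano groups, the hydrogen H2 and the nitrogen N4. N4 carries a methyl group and one hydrogen of its own. In the step, C2-H2 breaks and N4-H2 forms. C2 and N4 are bonded to each other, so the three reacting atoms make a ring of three atoms at the saddle point. The product is drawn with a positive formal charge on N4 and a negative formal charge on C2. The labelled reaction, for reference: `C[NH:4][CH:2](C#N)C#N>>C[NH2+:4][C-:2](C#N)C#N`.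

Now the forecaster's line of thought. The forecaster reasoned that separated charges with no surrounding medium to steady them should put the product above the reactant. It thought that the two cyano groups would spread out the negative charge growing on C2, and that the shift would be prohibitive without them. The forecaster pictured the migrating hydrogen squeezed between two atoms that are themselves bonded, and expected poor overlap for the forming bond in that triangle. From the tight triangle and the cost of charge separation it expected a high barrier. The forecaster argued that a transition state on the way to a product of higher energy should look like that product, so it guessed a late one. It also held that both distances to H2 would be compressed compared with a linear transfer, and it guessed the two lengths on that ground.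

On to the calculation, geometry before energy. The reactant minimum has C2-H2 at 1.10 Å at the reactant end of the path, and the other minimum has N4-H2 at 1.03 Å at the product end of the path. In between, the saddle point shows lengths of 1.22 Å for N4-H2 and 1.33 Å for C2-H2 at the transition state. A convention for my own later reading: by bond order is meant the Wiberg bond order in the IAO basis, by charge the IAO charge, at B3LYP-D3(BJ)/def2-SVP. With that in hand, the calculation gives N4-H2 with a bond order of 0.45 at the transition state and C2-H2 with a bond order of 0.38. As for the progress of the bonds, on average the two forming and breaking bonds stand at 55% of their change in bond order. The calculation also gives a synchronicity of 0.94 at the transition state, and the path runs in one stage.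

The charges are worth a line, given what the forecaster said about C2. The calculation starts from a charge of -0.04 e on C2 at the reactant end of the path and a charge of 0.20 e on H2. At the saddle point it gives a charge of -0.23 e on C2 at the transition state and a charge of 0.34 e on H2.

Then the energies, and the convention comes before them: the level is ωB97M-V/def2-TZVP//B3LYP-D3(BJ)/def2-SVP in the gas phase and the energies are given in electronic energy, unless something else is named; a barrier is counted from the minimum at the reactant end of the path. For the climb the calculation gives a barrier of 59.5 kcal/mol in electronic energy above the minimum at the reactant end of the path at ωB97M-V/def2-TZVP//B3LYP-D3(BJ)/def2-SVP in the gas phase. For the step as a whole it gives a reaction energy of 24.4 kcal/mol in electronic energy between the minima at the two ends of the path at ωB97M-V/def2-TZVP//B3LYP-D3(BJ)/def2-SVP in the gas phase.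

Now the guesses, item by item. On the height of the climb: the blind forecast of 40.0 kcal/mol for the barrier in electronic energy above the minimum at the reactant end of the path at ωB97M-V/def2-TZVP//B3LYP-D3(BJ)/def2-SVP in the gas phase came out 19.5 kcal/mol too low. On the look of the saddle point: the blind forecast that the transition state would be late does not hold: this is a central transition state. On the bond to nitrogen: the blind forecast of 1.30 Å for N4-H2 at the transition state came out 0.08 Å too long, which counts as a hit. On the bond to carbon: the forecast of 1.40 Å for C2-H2 came out 0.07 Å too long, which counts as a hit.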